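What happens to the bonds when this diazo compound meets this nitrile, and how high is the barrier on the way?

At the saddle point the reacting atoms form a ring of five atoms, and all five carry labels in the reaction as drawn: `COC(=O)[C:6](C#N)=[N+:7]=[N-:4].CN(C)C(=O)[C:5]#[N:9]>>COC(=O)[C@:6]1(C#N)[N:7]=[N:4][N:9]=[C:5]1C(=O)N(C)C`. As drawn, from left to right, this step is a 1,3-dipolar cycloaddition of a diazo compound to a nitrile.

The members of that ring are C6, N7 and N4 from the diazo compound, and C5 and N9 from the nitrile. Start with the diazo compound, `COC(=O)[C:6](C#N)=[N+:7]=[N-:4]`. Its carbon C6 carries a methyl ester group and a cyano group, and it is double-bonded to N7. N7 is double-bonded in turn to the terminal N4. As drawn, N7 bears a formal plus charge and N4 a formal minus charge. This gives a chain of three atoms with C6 and N4 as its ends.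

The nitrile, `CN(C)C(=O)[C:5]#[N:9]`, offers a chain of two atoms: C5 is triple-bonded to N9, and C5 also carries the carbonyl carbon of a dimethylamide group. The ester, the cyano group and the amide stand outside the five reacting atoms, and none of their own bonds is among those that change.

Two bonds form, and they join the ends of the two chains. C6-C5 forms between the diazo carbon and the nitrile carbon. N4-N9 forms between the terminal nitrogen and the nitrile nitrogen. Two of the existing bonds change as drawn. C6-N7 drops to a single bond. C5-N9, a triple bond in the nitrile, drops to a double bond. N7-N4 is drawn as a double bond on both sides of the arrow.

The product, `COC(=O)[C@:6]1(C#N)[N:7]=[N:4][N:9]=[C:5]1C(=O)N(C)C`, is one neutral molecule with a new ring of five atoms, three nitrogens in a row and two carbons, and it has no formal charges. C6 now has four single bonds and is a stereocentre as drawn, bearing the ester and the cyano group, while C5 bears the dimethylamide group.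

Counted from the separated molecules; in this class two molecules meet at the saddle point; all at B3LYP-D3(BJ)/def2-SVP, geometries and harmonic frequencies too, as ideal gases at 298.15 K and 1 atm each. Added here are the changes in zero-point energy and thermal enthalpy and the entropy term, which is minus the temperature times the change in entropy. 20.1 kcal/mol in electronic energy, 34.4 kcal/mol in free energy: a correction of +14.3 kcal/mol. The entropy term alone comes to +14.0 kcal/mol: at the saddle point two molecules move as one unit, and free motion has turned into vibration. Four in five of 47 counted reactions of the class show a correction from +12.7 kcal/mol to +14.6 kcal/mol, median +13.9 kcal/mol; here it lies inside that range. Adding 13.9 kcal/mol to the electronic barrier of each of these reactions gave the one in free energy to within 1.2 kcal/mol in at least four cases in five: the margin to keep. This reaction's own sum, 34.0 kcal/mol, misses the computed 34.4 kcal/mol by 0.4 kcal/mol: inside the margin.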